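In `C[C:9]([N+](=O)[O-])=[CH2:4].Fc1c(F)c(F)c([C:8](=[O:1])[O:7][OH:2])c(F)c1F>>C[C@:9]1([N+](=O)[O-])[CH2:4][O:2]1.Fc1c(F)c(F)c([C:8]([OH:1])=[O:7])c(F)c1F`, the alkene carbon C9 carries a nitro group, attached through nitrogen, and a methyl group, while its partner C4 is a methylene end with two hydrogens and no other substituent. The step drawn here, read from left to right, is an epoxidation of an alkene by a peracid (the Prilezhaev reaction).

The alkene `[CH2:4]=[C:9](C)[N+](=O)[O-]` holds its one carbon-carbon double bond between C4 and C9, and the nitro group on C9 is drawn with a formal plus charge on nitrogen and a formal minus charge on one oxygen. The peracid `[O:1]=[C:8]([O:7][OH:2])c1c(F)c(F)c(F)c(F)c1F` has its carbon C8 bonded to a benzene ring that bears five fluorine atoms, one at every remaining ring position. C8 carries the doubly bonded oxygen O1 and the singly bonded oxygen O7; O7 is joined to O2, and O2 bears the hydrogen H2. O2 is the atom transferred to the alkene: the bonds C4-O2 and C9-O2 form, and C4-C9 drops to a single bond. On the peracid side, O2-O7 breaks and O2-H2 breaks. H2 passes to O1, where the new bond H2-O1 forms. C8-O1 drops to a single bond, and O7-C8 rises to a double bond. The new ring in `C[C@:9]1([N+](=O)[O-])[CH2:4][O:2]1` has three members, C4, C9 and O2, and C9 now bears the nitro group, the methyl group and the ring oxygen. The second product, `[O:7]=[C:8]([OH:1])c1c(F)c(F)c(F)c(F)c1F`, is the carboxylic acid of the same fluorinated ring, with the former H2 on O1 and with O7 as its carbonyl oxygen.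

Barriers from the separated molecules, in electronic energy, in the gas phase, on geometries optimised at B3LYP-D3(BJ)/def2-SVP. From B3LYP/def2-SVP to B3LYP-D3(BJ)/def2-SVP this step's barrier goes from 19.0 kcal/mol to 14.9 kcal/mol: by -4.1 kcal/mol. The 176 steps of its class computed alike show -4.4 kcal/mol in the median for that change, eight of ten between -5.4 kcal/mol and -3.5 kcal/mol: this step lies inside that span. A next step of this class computed alike: its barrier at B3LYP/def2-SVP plus the class's median, give or take 1.0 kcal/mol, is what to expect at B3LYP-D3(BJ)/def2-SVP: it held in eight of ten or more of these steps. For this step too the sum came within the allowance: 14.6 kcal/mol, 0.3 kcal/mol from its barrier at B3LYP-D3(BJ)/def2-SVP; with nothing added the two barriers lie 4.1 kcal/mol apart; this step is itself among the 176 steps counted.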